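Two bonds have to be made in `CC[N:6]=[N+:3]=[N-:7].O=[N+]([O-])c1cccc([C:8]#[CH:4])c1>>CC[n:6]1[n:3][n:7][c:8](-c2cccc([N+](=O)[O-])c2)[cH:4]1`: N6-C4 and N7-C8. Nothing is drawn as broken outright: N6-N3, N3-N7 and C4-C8 appear on both sides of the drawing, and in the product they are bonds of a five-membered ring. The ethyl group stays on N6, the nitrophenyl group stands on C8, and C4 keeps its hydrogen.

As drawn, from left to right, this step is a 1,3-dipolar cycloaddition of an azide to an alkyne.

Where was the saddle point found? It and the minima on both sides were optimised at B3LYP-D3(BJ)/def2-SVP in the gas phase, and every other level here is a single point on those structures. Two questions are open: how high is this saddle point at each level, and how far apart do the levels' numbers lie?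

Unless something else is named, an energy here is an electronic energy at B3LYP-D3(BJ)/def2-SVP in the gas phase and a barrier is counted from the separated molecules.

How high is the saddle point at the level of its own geometry? With N6, N3, N7, C8 and C4 as a ring of five atoms at the saddle point, the calculation finds a barrier of 13.6 kcal/mol at B3LYP-D3(BJ)/def2-SVP in the gas phase, in electronic energy, above the separated molecules. The whole step, from the separate azide and alkyne to the ring product, comes out with a reaction energy of -77.7 kcal/mol at B3LYP-D3(BJ)/def2-SVP in the gas phase, in electronic energy, between the separate, relaxed molecules of the two sides.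

What does M06-2X/def2-TZVP make of this saddle point? Its single points on the optimised structures yield a barrier of 21.4 kcal/mol at M06-2X/def2-TZVP//B3LYP-D3(BJ)/def2-SVP in the gas phase, in electronic energy, above the separated molecules. With B3LYP-D3(BJ)/def2-SVP as the reference, M06-2X/def2-TZVP//B3LYP-D3(BJ)/def2-SVP gives a barrier, counted from the separated molecules, that is 7.8 kcal/mol higher, in electronic energy in the gas phase. From end to end, the step has a reaction energy of -74.4 kcal/mol at M06-2X/def2-TZVP//B3LYP-D3(BJ)/def2-SVP in the gas phase, in electronic energy, between the separate, relaxed molecules of the two sides.

The remaining level is ωB97X-D/6-311+G(d,p), and the question is put again: what does it give? Its single points yield a barrier of 19.0 kcal/mol at ωB97X-D/6-311+G(d,p)//B3LYP-D3(BJ)/def2-SVP in the gas phase, in electronic energy, above the separated molecules. With B3LYP-D3(BJ)/def2-SVP as the reference, ωB97X-D/6-311+G(d,p)//B3LYP-D3(BJ)/def2-SVP gives a barrier, counted from the separated molecules, that is 5.4 kcal/mol higher, in electronic energy in the gas phase. From end to end, the step has a reaction energy of -78.4 kcal/mol at ωB97X-D/6-311+G(d,p)//B3LYP-D3(BJ)/def2-SVP in the gas phase, in electronic energy, between the separate, relaxed molecules of the two sides.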